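Notes to self on one step: `c1(ccc(C#N)cc1)Nc1nccc([C@](C)(c2ccc(cc2)C)[OH:8])n1.C1CN(CC1)c1cc[n+:4](cc1)[C:1](=O)C(C)C.O=C(C)[O-:3]>>c1(nc(Nc2ccc(C#N)cc2)ncc1)[C@@]([O:8][C:1](C(C)C)=O)(c1ccc(C)cc1)C.O=C([OH:3])C.c1c(N2CCCC2)cc[n:4]c1`.

The forecaster pictured O8 attacking C1 with the acetate pulling H8 off O8. As drawn, the step is an acyl transfer from an acyl pyridinium ion to an alcohol, with a carboxylate taking the proton. On the drawn structures, O8-C1 and H8-O3 form, while C1-N4 and O8-H8 break.

The forecaster expected a tight ion pair in the gas phase, with the acetate close to the cationic ring and bound to H8. It reasoned that part of this electrostatic stabilization would be lost as the charge reorganized, and that this would raise the barrier. The pyrrolidine ring should spread the positive charge into the ring, which should weaken C1 as an electrophile and should make the pyridine a poorer leaving group. The forecaster judged the main penalty to be the approach itself: an oxygen on a fully substituted carbon would have to reach a carbonyl flanked by an isopropyl group. The pyrimidine ring should lower the nucleophilicity of O8, though it should also make the hydroxyl group more acidic. The forecaster argued that the strong basicity of acetate in the gas phase and the loss of opposite charges would push the other way. The forecaster inferred a figure for the barrier from this balance.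

For the transition state, the forecaster reasoned that O8 would need substantial alkoxide character to bond to C1. It concluded that H8 should lie beyond the midpoint towards O3, that O8-H8 should be clearly stretched and that H8-O3 should be fairly short.

Energies and geometries stem from OrbMol v2 (a neural network potential). The potential imitates ωB97M-V with def2-TZVPD. The electronic energies were corrected by a small network taught on similar steps at the potential's target DFT level. The zero is the minimum at the start of the path, in gas-phase electronic energy; in that minimum the molecules form a single complex.

The step comes with a barrier of 15.7 kcal/mol. The blind guess of 15.0 kcal/mol for the barrier ended up 0.7 kcal/mol too low. The calculation also has a 0.0 kcal/mol reaction energy between the path's two minima, the products staying together as one complex. Just one starting arrangement and conformer of the partners was followed.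

Now the geometry, and GFN2-xTB provided the bond orders, of Wiberg's kind. Take the bonds at C1 to begin with. In the reactant, N4 is bonded to C1, with C1-N4 of length 1.46 Å at the start of the path. The computed saddle point has C1-N4 of length 1.56 Å at the transition state and a C1-N4 bond order of 0.76. For the incoming oxygen, the computed structure shows O8-C1 measuring 1.78 Å at the saddle point and an O8-C1 bond order of 0.50. The ester in the product shows O8-C1 at 1.38 Å in the path's last minimum.

Now the proton. In the product, O3 holds the former H8, with H8-O3 measuring 0.98 Å in the path's last minimum. The saddle point shows an H8-O3 bond order of 0.73 in the transition state and an H8-O3 distance of 1.02 Å at the transition state. The forecast of 1.12 Å for H8-O3 lay 0.10 Å too long.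

On the other side of the proton, O8 holds H8 in the reactant, with O8-H8 at 1.00 Å in the path's first minimum. The calculated structure of the saddle point has an O8-H8 bond order of 0.11 at the saddle point and an O8-H8 distance of 1.62 Å at the transition state. The guess of 1.31 Å for O8-H8 proved 0.31 Å too short. Zero-point energy is missing from the electronic energies, while a hydrogen moves in this step. At the end of this path the pyridine has left the carbon; a shallow tetrahedral adduct on the way is not ruled out at the reference level.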